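What is the barrier of the step `C[C:7](CC#N)=[CH2:9].Fc1cc(F)cc([C:1](=[O:8])[O:4][OH:6])c1>>C[C@:7]1(CC#N)[CH2:9][O:6]1.Fc1cc(F)cc([C:1]([OH:8])=[O:4])c1`, and how does its number depend on the way it is quoted?

C7 carries a methyl group and a cyanomethyl group, and C9 is the methylene end of the double bond. In the peracid, O6 carries H6 and is bonded to O4. O4 sits on the carbonyl carbon C1, which also bears O8 and a phenyl ring with two fluorine atoms. C9-O6 and C7-O6 form and close a three-membered ring. O6-O4 and O6-H6 break, and H6-O8 forms. C9-C7 drops to a single bond, O4-C1 rises to a double bond and C1-O8 drops to a single bond. The step drawn here, read from left to right, is an epoxidation of an alkene by a peracid (the Prilezhaev reaction).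

The forecaster reasoned that the two groups on C7 should make the alkene a better nucleophile than a bare terminal alkene. It reasoned that the cyano group would pull some of that density back. The forecaster thought that the two fluorine atoms would make O6 a better electrophile. These atoms should lower the barrier against a peracid without fluorine. One would therefore expect a barrier somewhat below that of a simple monosubstituted alkene. For the reaction energy, the forecaster reasoned that a very weak oxygen-oxygen bond and a carbon-carbon pi bond would give way to two ordinary carbon-oxygen sigma bonds. It expected a strongly downhill step even with the three-membered ring.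

Energies are given in electronic energy at ωB97M-V/def2-TZVP//B3LYP-D3(BJ)/def2-SVP in the gas phase and a barrier is counted from the separated molecules, unless something else is named. For the saddle point of this step, the calculation gives a barrier of 22.1 kcal/mol in electronic energy above the separated molecules at ωB97M-V/def2-TZVP//B3LYP-D3(BJ)/def2-SVP in the gas phase. The blind forecast of 14.0 kcal/mol for the barrier in electronic energy above the separated molecules at ωB97M-V/def2-TZVP//B3LYP-D3(BJ)/def2-SVP in the gas phase came out 8.1 kcal/mol too low.

Level of theory comes next, and the barrier in electronic energy above the separated molecules in the gas phase, always with the saddle point and the minima on both sides as optimised at B3LYP-D3(BJ)/def2-SVP, comes to 11.1 kcal/mol at B3LYP-D3(BJ)/def2-SVP, 9.3 kcal/mol at B3LYP-D3(BJ)/6-31G(d), 26.5 kcal/mol at M06-2X/def2-TZVP, 14.7 kcal/mol at PBE0-D3(BJ)/def2-SVP and 22.1 kcal/mol at ωB97M-V/def2-TZVP. Each alternative can be set against the level of the geometries. First, from B3LYP-D3(BJ)/def2-SVP to B3LYP-D3(BJ)/6-31G(d)//B3LYP-D3(BJ)/def2-SVP the barrier, counted from the separated molecules, falls by 1.8 kcal/mol; both barriers are in electronic energy in the gas phase. Next, from B3LYP-D3(BJ)/def2-SVP to PBE0-D3(BJ)/def2-SVP//B3LYP-D3(BJ)/def2-SVP the barrier, counted from the separated molecules, rises by 3.6 kcal/mol; both barriers are in electronic energy in the gas phase. Last in this series, from B3LYP-D3(BJ)/def2-SVP to M06-2X/def2-TZVP//B3LYP-D3(BJ)/def2-SVP the barrier, counted from the separated molecules, rises by 15.4 kcal/mol; both barriers are in electronic energy in the gas phase.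

Continuum solvent models complete the comparison. The opening case is this: at B3LYP-D3(BJ)/def2-SVP, in electronic energy, a conductor-like polarizable continuum model of acetonitrile in place of the gas phase lowers the barrier, counted from the separated molecules, by 1.2 kcal/mol. The same solvent enters by a second scheme, and at B3LYP-D3(BJ)/def2-SVP, in electronic energy, the SMD (solvation model based on density) continuum model of acetonitrile in place of the gas phase moves the barrier, counted from the separated molecules, by 0.8 kcal/mol: the two values count as about the same. A different solvent enters with the third model, and at B3LYP-D3(BJ)/def2-SVP, in electronic energy, a conductor-like polarizable continuum model of toluene in place of the gas phase moves the barrier, counted from the separated molecules, by 0.7 kcal/mol: the two values count as about the same. That solvent also has its second scheme, and at B3LYP-D3(BJ)/def2-SVP, in electronic energy, the SMD (solvation model based on density) continuum model of toluene in place of the gas phase moves the barrier, counted from the separated molecules, by 0.1 kcal/mol: the two values count as about the same.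

The step leads to a reaction energy that comes to -57.6 kcal/mol in electronic energy between the minima at the two ends of the path at ωB97M-V/def2-TZVP//B3LYP-D3(BJ)/def2-SVP in the gas phase. The geometry's own level gives a reaction energy that comes to -57.8 kcal/mol in electronic energy between the minima at the two ends of the path at B3LYP-D3(BJ)/def2-SVP in the gas phase. The separated molecules give a reaction energy that comes to -52.3 kcal/mol in electronic energy between the separate, relaxed molecules of the two sides at ωB97M-V/def2-TZVP//B3LYP-D3(BJ)/def2-SVP in the gas phase. The blind forecast of -55.0 kcal/mol for the reaction energy in electronic energy between the separate, relaxed molecules of the two sides at ωB97M-V/def2-TZVP//B3LYP-D3(BJ)/def2-SVP in the gas phase came out 2.7 kcal/mol too low.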